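In `c1ccc([C:8]2=[CH:3]C[CH:2]=[CH:4]2)cc1.FC(F)[CH:6]=[O:1]>>FC(F)[C@@H:6]1[C@H:3]2C[C@H:2]([CH:4]=[C:8]2c2ccccc2)[O:1]1`, a phenyl group sits on C8, next to C3, one end of the diene, and a difluoromethyl group sits on C6, the carbon of the carbonyl group. C2, the other end of the diene, carries hydrogen, and a methylene group links it to C3 across the five-membered ring. Two new bonds have to appear: C3-C6 forms and C2-O1 forms. C6-O1 drops to a single bond, C3-C8 and C4-C2 drop to single bonds, and C8-C4 rises to a double bond. The step drawn here, read from left to right, is a hetero-Diels-Alder reaction of a diene with a heterodienophile. At the transition state the reacting atoms form a ring of six atoms, and this one is endo, with difluoromethyl as the reference group.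

What has to be known next? How high does this saddle point stand, and what does "the barrier" mean for one and the same structure? The terms have to be fixed ahead of any figure: unless something else is named, barriers are counted from the separated molecules and given in electronic energy, in the gas phase, at ωB97M-V/def2-TZVP//B3LYP-D3(BJ)/def2-SVP. On those terms the calculation finds a 10.8 kcal/mol barrier in electronic energy above the separated molecules at ωB97M-V/def2-TZVP//B3LYP-D3(BJ)/def2-SVP in the gas phase.

That is a bare electronic energy, so what comes of it once zero-point motion is counted? With zero-point energy included, the step faces a 13.1 kcal/mol barrier in electronic energy with zero-point energy above the separated molecules at ωB97M-V/def2-TZVP//B3LYP-D3(BJ)/def2-SVP in the gas phase. The enthalpy of activation is the difference in enthalpy between the saddle point and the separated molecules, and it holds their thermal energy beside their zero-point energy. For that quantity the calculation has a 12.2 kcal/mol barrier in enthalpy above the separated molecules at ωB97M-V/def2-TZVP//B3LYP-D3(BJ)/def2-SVP in the gas phase. Is enthalpy the place to stop? Free energy comes next, and here the step meets a 26.9 kcal/mol barrier in free energy (harmonic, 1 atm) above the separated molecules at ωB97M-V/def2-TZVP//B3LYP-D3(BJ)/def2-SVP in the gas phase. Does that figure depend on how the low modes are treated? Treated after Grimme, they lead to a 27.4 kcal/mol barrier in free energy (low modes after Grimme, 1 atm) above the separated molecules at ωB97M-V/def2-TZVP//B3LYP-D3(BJ)/def2-SVP in the gas phase. And the standard state? With the other standard state, the harmonic treatment gives a 25.0 kcal/mol barrier in free energy (harmonic, 1 M) above the separated molecules at ωB97M-V/def2-TZVP//B3LYP-D3(BJ)/def2-SVP in the gas phase. The treatment after Grimme, on that same standard state, gives a 25.5 kcal/mol barrier in free energy (low modes after Grimme, 1 M) above the separated molecules at ωB97M-V/def2-TZVP//B3LYP-D3(BJ)/def2-SVP in the gas phase.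

What does the method do, with the geometries held fixed? One set of structures, the saddle point and the minima on both sides as optimised at B3LYP-D3(BJ)/def2-SVP, gives a barrier in electronic energy above the separated molecules in the gas phase of 5.4 kcal/mol at B3LYP-D3(BJ)/def2-SVP, 9.6 kcal/mol at M06-2X/6-311+G(d,p), 11.5 kcal/mol at M06-2X/def2-TZVP, 3.0 kcal/mol at PBE0-D3(BJ)/def2-SVP and 10.8 kcal/mol at ωB97M-V/def2-TZVP. Taken one at a time, in electronic energy in the gas phase, the change from B3LYP-D3(BJ)/def2-SVP to M06-2X/6-311+G(d,p)//B3LYP-D3(BJ)/def2-SVP raises the barrier, counted from the separated molecules, by 4.2 kcal/mol. Next, in electronic energy in the gas phase, the change from B3LYP-D3(BJ)/def2-SVP to M06-2X/def2-TZVP//B3LYP-D3(BJ)/def2-SVP raises the barrier, counted from the separated molecules, by 6.1 kcal/mol. And then, in electronic energy in the gas phase, the change from B3LYP-D3(BJ)/def2-SVP to PBE0-D3(BJ)/def2-SVP//B3LYP-D3(BJ)/def2-SVP lowers the barrier, counted from the separated molecules, by 2.4 kcal/mol.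

Does a surrounding medium move the figure? At B3LYP-D3(BJ)/def2-SVP, in electronic energy, a conductor-like polarizable continuum model of acetonitrile in place of the gas phase lowers the barrier, counted from the separated molecules, by 1.1 kcal/mol. With a second model of that solvent, at B3LYP-D3(BJ)/def2-SVP, in electronic energy, the SMD (solvation model based on density) continuum model of acetonitrile in place of the gas phase moves the barrier, counted from the separated molecules, by 0.1 kcal/mol: the two values count as about the same. Turning to the other solvent, at B3LYP-D3(BJ)/def2-SVP, in electronic energy, a conductor-like polarizable continuum model of toluene in place of the gas phase moves the barrier, counted from the separated molecules, by 0.5 kcal/mol: the two values count as about the same. Its second model completes the comparison: at B3LYP-D3(BJ)/def2-SVP, in electronic energy, the SMD (solvation model based on density) continuum model of toluene in place of the gas phase moves the barrier, counted from the separated molecules, by 0.6 kcal/mol: the two values count as about the same.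

Where does the step lead? The step ends with a reaction energy of -15.2 kcal/mol in electronic energy between the minima at the two ends of the path at ωB97M-V/def2-TZVP//B3LYP-D3(BJ)/def2-SVP in the gas phase. The same step shows a reaction energy of -11.7 kcal/mol in electronic energy between the minima at the two ends of the path at B3LYP-D3(BJ)/def2-SVP in the gas phase.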